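Four bonds change in `C[CH3:4].[H]/N=[N+:8](/N=C)[O-:1]>>[H]/N=[N:8]/N=C.C[CH2:4][OH:1]`. Ethane meets a chain of three nitrogens whose middle nitrogen carries a formally negative oxygen and is itself formally positive. The oxygen ends up between a carbon and a hydrogen of ethane, giving ethanol and the bare nitrogen chain: O1-H4 forms, C4-O1 forms, O1-N8 breaks, C4-H4 breaks. In the calculation at either end of the path the molecules lie side by side in one complex.

The IAO charges on the named atoms, at B3LYP-D3(BJ)/def2-SVP, in e, each at the reactant end of the path, at the transition state and at the product end: N8 0.48, 0.15, 0.01; O1 -0.45, -0.60, -0.56; H4 0.13, 0.26, 0.32; C4 -0.37, -0.26, -0.01. N8 is the middle nitrogen of the chain, drawn with the formal positive charge, flanked by the imino nitrogen and the nitrogen that bears the methylene group; on the way to the transition state N8 has become more negative by 0.33 e: the largest such shift among the named atoms. H4 is a hydrogen of ethane and C4 the carbon that holds it, next to the methyl group; the two largest shifts toward positive charge among the named atoms on the way to the transition state are H4's and C4's: 0.13 e and 0.11 e.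

Again reactant end, transition state, product end of the path: the Wiberg orders (IAO basis, at B3LYP-D3(BJ)/def2-SVP) of the bonds that change: O1-H4 0.00, 0.48, 0.79; C4-O1 0.00, 0.39, 0.99; O1-N8 1.38, 0.36, 0.01; C4-H4 0.96, 0.42, 0.00. O1-N8 is the link from the oxygen to the middle nitrogen, and C4-O1 is the carbon-oxygen bond of the ethanol; at the transition state O1-N8, which breaks, has gone through 74% of its change in bond order, the most among the bonds that form or break, and C4-O1, which forms, through 39%, the least. In the mode that belongs to the single imaginary frequency of 896i cm-1 at the transition state, C4-H4 has the largest share of the stretching of the four forming and breaking bonds: 50%. Added up over the changing bonds that end at one atom, the Wiberg orders at the reactant end of the path, at the transition state and at the product end come to: H4 (O1-H4 and C4-H4): 0.96, 0.90, 0.79, at the transition state neither lowest nor highest by as much as 0.10; C4 (C4-O1 and C4-H4): 0.96, 0.81, 0.99, lowest at the transition state. For putting the oxygen O1 into the ethane, the computed result is a barrier in electronic energy above the separated molecules at ωB97M-V/def2-TZVP//B3LYP-D3(BJ)/def2-SVP in the gas phase that comes to 76.9 kcal/mol.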